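Here is the problem. Take the step `NC([C:5](O)([OH:1])[CH2:4]N)[CH:9]=[O:2]>>NC([C:5](O)=[O:1])[CH:9]([OH:2])[CH2:4]N`, in which one molecule rearranges into one molecule. How high is the barrier, and what is the reaction energy? The convention is this: what follows is electronic energy at B3LYP-D3/TZVP in the gas phase wherever nothing else is named, with each barrier counted from the reactant as the data set optimised it on its own. Bond orders and charges are ours, at B3LYP-D3(BJ)/def2-SVP on the geometries of the RGD1 data set; the energies are that set's own, at B3LYP-D3/TZVP; the set assigned the saddle point to this reaction with a trained classifier, and it reports no path followed from it at a DFT level. The data set lists this step in the opposite direction: the side told here as the reactant is the one that it lists as the product, and the barrier told here is counted from the data set's own energies of the saddle point and of that side.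

Now the solution, and you begin with the drawn structures. The reactant is `NC([C:5](O)([OH:1])[CH2:4]N)[CH:9]=[O:2]`. C5 carries two hydroxyl groups, one of them O1 with its hydrogen H1, and it also carries the aminomethyl carbon C4. Next door sits a carbon with an amino group, and on that carbon hangs the aldehyde group of C9 and O2. The product is `NC([C:5](O)=[O:1])[CH:9]([OH:2])[CH2:4]N`. What has changed? C5 is now the carbon of a carboxylic acid group, and C4 is bonded to C9, which bears a hydroxyl group made of O2 and the former H1.

So you can list the bonds. C4-C5 breaks and O1-H1 breaks. C9-C4 forms and O2-H1 forms. The carbonyl bond C9-O2 drops to a single bond, and C5-O1 rises to a double bond. Count the atoms involved: O1, H1, O2, C9, C4, C5. They close a ring of six atoms at the transition state, with the carbon group handed over on one side of it and the hydrogen on the other.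

That leaves the questions a solver has to answer. How far has each of the four bonds come at the saddle point? Where does the saddle point stand between the two sides? And what does it cost?

A word on terms: by bond order is meant the Wiberg bond order in the IAO basis, by charge the IAO charge, at B3LYP-D3(BJ)/def2-SVP on the data set's geometries. Look at the geometry: the saddle point shows C4-C5 at 2.37 Å and O1-H1 at 1.05 Å and C9-C4 at 2.27 Å and O2-H1 at 1.49 Å at the transition state. What do the bond orders say about the two breaking bonds? Here the bond order of C4-C5 at the transition state, 0.28, is smaller than that of O1-H1, 0.62. For the two forming bonds, the bond order of C9-C4 at the transition state, 0.34, is larger than that of O2-H1, 0.24.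

Now put each bond on its own scale of change. On the carbon side, C4-C5 stands at 71% of its change in bond order at the transition state, and C9-C4 stands at 36% of its change in bond order. On the hydrogen side, O1-H1 stands at 26% of its change in bond order, and O2-H1 stands at 26% of its change in bond order. How do the two sides of the ring compare? At the transition state, O1-H1 is less advanced than C4-C5, and O1-H1 and O2-H1 are about equally far along at the transition state.

What about the two carbon-oxygen bonds? The calculation gives a bond order of 1.46 for C9-O2 at the transition state and a bond order of 1.25 for C5-O1. And the migrating carbon, held by two partial bonds? The calculation gives C4 with a charge of -0.29 e, next to C5 with a charge of 0.44 e.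

Where does the saddle point stand overall? For the average, the four forming and breaking bonds have made 40% of their change in bond order on average, and the transition state is early.

Now the energies. For the climb the calculation gives a barrier in electronic energy at B3LYP-D3/TZVP in the gas phase (above the reactant as the data set optimised it on its own) that comes to 58.8 kcal/mol. Between the two sides it gives a -10.2 kcal/mol reaction energy in electronic energy at B3LYP-D3/TZVP in the gas phase (between the molecules of the two sides, each as the data set optimised it on its own). And the way back? There the calculation gives a 69.0 kcal/mol reverse barrier in electronic energy at B3LYP-D3/TZVP in the gas phase (above the product as the data set optimised it on its own).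

The answer: a barrier of 58.8 kcal/mol in electronic energy at B3LYP-D3/TZVP in the gas phase (above the reactant as the data set optimised it on its own); a reaction energy of -10.2 kcal/mol in electronic energy at B3LYP-D3/TZVP in the gas phase (between the molecules of the two sides, each as the data set optimised it on its own).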